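What happens in the step `[CH:8]#[N+:9][NH-:2].CS[C:7]#[C:1]C>>CS[c:7]1[cH:8][n:9][nH:2][c:1]1C`, read from its structures, and what do two kinds of calculation give for its barrier? In the nitrile imine, C8 carries one hydrogen and is triply bonded to N9, which bears a formal positive charge; N2, joined to N9, carries one hydrogen and a formal negative charge. In the alkyne, C7 carries a methylthio group, C1 carries a methyl group, and the two are triply bonded. The step drawn here, read from left to right, is a 1,3-dipolar cycloaddition of a nitrile imine to an alkyne. Two bonds form. C8-C7 joins the carbon that carries hydrogen to the carbon that carries sulfur, and N2-C1 joins the negatively charged nitrogen to the carbon that carries the methyl group. The product is a neutral ring of five atoms, C7, C8, N9, N2 and C1, and C7-C1 and C8-N9, triple bonds in the reactants, stand in it as ring bonds. Barriers from the separated molecules, in electronic energy, in the gas phase, on geometries optimised at B3LYP-D3(BJ)/def2-SVP. From M06-2X/def2-TZVP to ωB97M-V/def2-TZVP this step's barrier goes from 10.8 kcal/mol to 9.3 kcal/mol: by -1.5 kcal/mol. Among the 112 steps of its class computed alike the median move is -1.5 kcal/mol; between -2.1 kcal/mol and -1.1 kcal/mol lie eight of ten: this step lies inside that span. What to allow for on a next step of this class computed alike: 0.6 kcal/mol around the barrier at M06-2X/def2-TZVP with the class's median added, as in eight of ten or more of these steps. This step's own barriers, 10.8 kcal/mol at M06-2X/def2-TZVP and 9.3 kcal/mol at ωB97M-V/def2-TZVP, differ by 1.5 kcal/mol; once the median is added the distance is 0.0 kcal/mol (the sum: 9.3 kcal/mol): within the allowance. This step belongs to the 112 steps counted.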